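`N#C[C:1]1=[CH:3]CC[CH:6]=[CH:8]1.O=[N+]([O-])[C:4]#[C:7]C(F)(F)F`

A cyano group sits on C1 of `N#C[C:1]1=[CH:3]CC[CH:6]=[CH:8]1`, directly beside the reacting atom C3, while the neighbour of the reacting atom C6 is C8, a carbon that bears a hydrogen. In the alkyne `O=[N+]([O-])[C:4]#[C:7]C(F)(F)F` both reacting atoms carry a group: a nitro group on C4 and a trifluoromethyl group on C7. The step as drawn is `N#C[C:1]1=[CH:3]CC[CH:6]=[CH:8]1.O=[N+]([O-])[C:4]#[C:7]C(F)(F)F>>N#C[C:1]1=[CH:8][C@@H:6]2CC[C@H:3]1[C:7](C(F)(F)F)=[C:4]2[N+](=O)[O-]`.

The step drawn here, read from left to right, is a Diels-Alder reaction with an alkyne as the dienophile.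

The cyano compound is a carbocycle of six atoms with two double bonds, C3-C1 and C8-C6, joined through the single bond C1-C8; two methylene groups complete the ring between C3 and C6. Its partner has the triple bond C7-C4, with no hydrogen on either alkyne carbon. The product side holds one molecule, `N#C[C:1]1=[CH:8][C@@H:6]2CC[C@H:3]1[C:7](C(F)(F)F)=[C:4]2[N+](=O)[O-]`. Two bonds are new there: C3-C7 and C6-C4. C3 and C6 are the bridgehead carbons of a bicyclic skeleton, joined by three bridges of two atoms each: C1 and C8, the two methylene carbons, and C7 and C4. In the product, C3-C1 and C8-C6 are single bonds, C1-C8 is a double bond, and C7-C4 is a double bond where the alkyne has a triple bond. The cyano-bearing C1 and the trifluoromethyl-bearing C7 are both bonded to C3, and the nitro-bearing C4 is bonded to C6. A pairing of C3 with C4 and of C6 with C7 gives a different constitutional isomer, and that isomer lies outside this step.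

By reaction energy is meant the difference between the separate, relaxed molecules of the two sides; one set of geometries, optimised at B3LYP-D3(BJ)/def2-SVP, serves both levels; the energies are electronic, in the gas phase. This step's reaction energy is -63.4 kcal/mol at B3LYP/def2-SVP and -74.0 kcal/mol at B3LYP-D3(BJ)/def2-SVP: the reaction energy shifts by -10.6 kcal/mol. Within the class, over 121 counted steps, the shift has a median of -8.6 kcal/mol, eight of ten from -10.8 kcal/mol to -6.9 kcal/mol; this step, one of those counted, lies inside that span. For a further step in this class, the estimate of the reaction energy at B3LYP-D3(BJ)/def2-SVP is the value at B3LYP/def2-SVP less 8.6 kcal/mol, usually to within 2.2 kcal/mol, that span's farthest reach from its median; the margin is on the shift between the two levels alone, not on how accurate either level is. Worked on this step, -63.4 kcal/mol less 8.6 kcal/mol makes -72.0 kcal/mol; the calculation at B3LYP-D3(BJ)/def2-SVP has -74.0 kcal/mol; 2.0 kcal/mol apart, inside the margin.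

How often such an estimate holds was counted on some computed cases of the class; for further cases it may hold less often.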